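Here is the step for today, `C[N+:2](C)(C)[N-:3][C:8](=[O:4])[CH2:5]CC#N>>C[N:2](C)C.N#CC[CH2:5][N:3]=[C:8]=[O:4]`, and you start with its bonds: C5-N3 has to form, while C5-C8 and N3-N2 have to break. That is one new bond and two lost ones in the same step. The step drawn here, read from left to right, is a Curtius-type rearrangement of an N-acyl aminimide, the carbon group passing from the acyl carbon to nitrogen as the tertiary amine leaves. What sits on the reacting atoms? N2 carries three methyl groups and a formal positive charge. It is bonded to N3, which carries the formal negative charge. N3 is bonded in turn to the acyl carbon C8, which holds O4 and the methylene carbon C5, and from C5 a further methylene leads to the cyano group. Now read the right-hand side: the amine `CN(C)C` has gone, and in `N#CC[CH2:5][N:3]=[C:8]=[O:4]` N3 stands between C5 and C8. There C8-N3 rises to a double bond.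

So what do you need to ask? Does anything stop on the way between these two sides? How far has each bond moved at the saddle point? And does the amine depart first, or does C5 reach N3 first?

Take the first question. In the calculation, the path has a single stage. Its saddle point has a single imaginary frequency of 584i cm-1. Now the geometry. For the two bonds that must break, you begin with C5-C8 at 1.53 Å at the reactant end of the path and N3-N2 at 1.47 Å. The optimised structure then has 2.00 Å for C5-N3 and 1.81 Å for C5-C8 and 2.22 Å for N3-N2 at the transition state.

How far has each bond come? Bear in mind that the charges are IAO charges and the bond orders are of Wiberg's kind, in the IAO basis, at B3LYP-D3(BJ)/def2-SVP. N3-N2 has covered 75% of the way to its product bond order at the transition state, and C5-N3 has covered 35% of the way to its product bond order. C5-C8 has covered 52% of the way to its product bond order. Over the whole path, along the path C5-N3 lags behind N3-N2. And where does this point lie between the two sides? The three forming and breaking bonds have made 54% of their change in bond order on average at the transition state, and this is a central transition state.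

What happens to the charge on the departing nitrogen? The calculation sets a charge of 0.17 e on N2 at the reactant end of the path beside a charge of -0.12 e on N2 at the transition state.

Now for the energy: energies are given in enthalpy at ωB97M-V/def2-TZVP//B3LYP-D3(BJ)/def2-SVP in the gas phase and a barrier is counted from the reactant at its lowest located minimum, unless something else is named. How high is the pass? The step has a barrier of 38.1 kcal/mol in enthalpy above the reactant at its lowest located minimum at ωB97M-V/def2-TZVP//B3LYP-D3(BJ)/def2-SVP in the gas phase. And where does it end? The two sides differ by a -12.4 kcal/mol reaction energy in enthalpy between the separate, relaxed molecules of the two sides at ωB97M-V/def2-TZVP//B3LYP-D3(BJ)/def2-SVP in the gas phase.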